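Groups sit at one carbon of each molecule in the step drawn as `C[C:5](C)=[S+:1][O-:2].COC[C:7](C(=O)OC)=[CH2:4]>>COC[C@@:7]1(C(=O)OC)[O:2][S:1][C:5](C)(C)[CH2:4]1`. As drawn, from left to right, this step is a 1,3-dipolar cycloaddition of a sulfine (a thiocarbonyl oxide) to an alkene. The sulfine `C[C:5](C)=[S+:1][O-:2]` carries two methyl groups on C5, which is double-bonded to sulfur S1; S1 bears a formal positive charge, and the oxygen O2 attached to it bears a formal negative charge. The alkene `[CH2:4]=[C:7](COC)C(=O)OC` has a bare methylene end at C4. Its other carbon, C7, bears a methoxycarbonyl group and a methoxymethyl group, and it carries no hydrogen. The two substituted carbons therefore meet different partners: C5 is joined to the methylene carbon, and C7 to the oxygen. On the product side C5-C4 is a new bond, and O2-C7 is a new bond. The double bonds of the two molecules are gone: C5-S1 drops to a single bond, and C4-C7 drops to a single bond. No pair of atoms bonded on the left is parted on the right. The product `COC[C@:7]1(C(=O)OC)[CH2:4][C:5](C)(C)[S:1][O:2]1` holds a five-membered ring made up of C7, O2, S1, C5 and C4, and its drawing shows no formal charges. C7 is a stereocentre in that drawing, with one configuration specified, whereas C5, with its two methyl groups, is none.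

The geometries, the harmonic frequencies and the energies all come from one level, B3LYP-D3(BJ)/def2-SVP in the gas phase; both reaction energies are taken between the separate, relaxed molecules of the two sides, the reactant side's energy being taken off the product side's; in this class two molecules become one; free energies are for ideal gases at 298.15 K, each species at 1 atm. In electronic energy the reaction energy is -37.5 kcal/mol, in free energy -19.0 kcal/mol: this step's correction comes to +18.5 kcal/mol. +15.3 kcal/mol is the entropy term by itself: two freely moving molecules have become one, which trades translation and rotation for vibration; zero-point energy and thermal enthalpy make up the other +3.2 kcal/mol of the correction. Whatever the class, over 22,021 computed steps in which two molecules become one, the largest with 28 non-hydrogen atoms, the corrections have their median at +18.1 kcal/mol; +16.1 kcal/mol to +19.7 kcal/mol holds four in five; where no class is known, add 18.1 kcal/mol to the electronic reaction energy and keep a margin of 2.0 kcal/mol. That margin comes from the classes counted, most of them cycloadditions, and does not hold for every class: many steps that join two molecules add only about 15 kcal/mol. In this one class 512 steps are counted: median correction +18.6 kcal/mol, four fifths of them between +17.7 kcal/mol and +19.7 kcal/mol; the step told here stands inside that range. The finer rule puts the reaction energy in free energy of a further step of the class at its electronic reaction energy plus 18.6 kcal/mol, margin 1.1 kcal/mol (how far that range reaches from its median); neither margin says how accurate a reaction energy is at this level: each measures the spread of the correction. Here the rule by the count of molecules yields -19.4 kcal/mol and the calculation -19.0 kcal/mol: a gap of 0.4 kcal/mol, inside that rule's margin of 2.0 kcal/mol. With the class known, -37.5 kcal/mol plus 18.6 kcal/mol comes to -18.9 kcal/mol, which leaves 0.1 kcal/mol to the computed -19.0 kcal/mol, inside the class's margin of 1.1 kcal/mol; the nearer estimate is the class's. Oxidised sulfur needs a larger basis than def2-SVP. On the same geometries the more reliable ωB97M-V/def2-TZVP gives this step an electronic reaction energy of -30.9 kcal/mol.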